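What sits on the reacting atoms in `C[CH:8](O)[NH:1][C:5](C)(N)[CH3:2]>>C/[C:8](O)=[NH+:1]\[C-:5](C)N.[CH4:2]`? C8 carries a methyl group, a hydroxyl group and H8, and it is bonded to N1. N1 holds one hydrogen of its own and links C8 to C5. C5 carries an amino group, a methyl group that stays in place, and the methyl group built on C2. On the right stand methane, made of C2 and H8, and a second species with a positive formal charge on N1 and a negative formal charge on C5. Read from the drawing, C5-C2 breaks, C8-H8 breaks and C2-H8 forms, all in the same step.

What has to be known before a barrier for this step means anything? The first thing is where its structures come from. The saddle point and the minima on both sides were optimised at B3LYP-D3(BJ)/def2-SVP in the gas phase, and every other level here is a single point on those geometries. Two questions stay open: how high is the barrier, and how much does that number depend on the level? One convention comes first: barriers are counted from the minimum at the reactant end of the path; unless something else is named they are given in electronic energy, in the gas phase, at B3LYP-D3(BJ)/def2-SVP.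

For the step as drawn, the calculation gives a barrier in electronic energy above the minimum at the reactant end of the path at B3LYP-D3(BJ)/def2-SVP in the gas phase that comes to 69.5 kcal/mol. What separates the two ends of the path? The step carries a reaction energy in electronic energy between the minima at the two ends of the path at B3LYP-D3(BJ)/def2-SVP in the gas phase that comes to 40.7 kcal/mol.

A sceptic now changes the level and keeps the structures. Next comes B3LYP/def2-SVP. What does the barrier read there? These single points return a barrier in electronic energy above the minimum at the reactant end of the path at B3LYP/def2-SVP//B3LYP-D3(BJ)/def2-SVP in the gas phase that comes to 69.7 kcal/mol. For the two ends, the step has a reaction energy in electronic energy between the minima at the two ends of the path at B3LYP/def2-SVP//B3LYP-D3(BJ)/def2-SVP in the gas phase that comes to 39.2 kcal/mol. How far apart are the two barriers? In electronic energy in the gas phase, the change from B3LYP-D3(BJ)/def2-SVP to B3LYP/def2-SVP//B3LYP-D3(BJ)/def2-SVP moves the barrier, counted from the minimum at the reactant end of the path, by 0.2 kcal/mol, which counts as about the same.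

One last set of single points remains. Is the barrier still the same number? On the same structures, the single points come to a barrier in electronic energy above the minimum at the reactant end of the path at ωB97M-V/def2-TZVP//B3LYP-D3(BJ)/def2-SVP in the gas phase that comes to 79.1 kcal/mol. For the two ends, the step now has a reaction energy in electronic energy between the minima at the two ends of the path at ωB97M-V/def2-TZVP//B3LYP-D3(BJ)/def2-SVP in the gas phase that comes to 48.0 kcal/mol. What is the shift against the level of the geometry? In electronic energy in the gas phase, the change from B3LYP-D3(BJ)/def2-SVP to ωB97M-V/def2-TZVP//B3LYP-D3(BJ)/def2-SVP raises the barrier, counted from the minimum at the reactant end of the path, by 9.6 kcal/mol.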